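On seeing `[O:3]=[c:4]1n(cc(/C=C/Cl)c([nH:9]1)=O)[C@@H]1C[C@H](CO)[C@H]1CO.C[OH:6]>>[OH:3][c:4]1[n:9]c(c(/C=C/Cl)cn1[C@@H]1C[C@@H]([C@H]1CO)CO)=O.C[OH:6]`, the forecaster pictured the methanol as a shuttle. In kind, the step is a proton shift from a nitrogen to the oxygen of the carbonyl group beside it, with methanol carrying the proton.

The substrate has a six-membered ring with two carbonyl groups, and N9, which carries H9, stands between their carbons. C4 carries O3. The other ring nitrogen bears a cyclobutane with two hydroxymethyl groups, and a ring carbon bears a side chain with a carbon-carbon double bond and a chlorine atom. In the methanol H6 sits on O6. In the product the former H6 sits on O3 and the former H9 sits on O6. O3-H6 and H9-O6 form, and N9-H9 and H6-O6 break. In the structures as drawn, C4-O3 becomes a single bond and N9-C4 becomes a double bond.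

The forecaster had the drawings, the changing bonds, the method and the questions, but no number. The forecaster reasoned that O6 would hand H6 to O3 and take H9 from N9 in one concerted act. The forecaster argued that a shift with no shuttle would need a very high barrier. It reasoned that the shuttle would leave two costs: the loss of the ring's amide-like character and the separation of charge. The forecaster expected the product form to lie well uphill and the transition state to be late and resemble the hydroxy form. Zero-point energy should lower the electronic barrier because two stretching modes would be lost at the saddle point. The forecaster judged that the entropy penalty would be small because the cycle would only tighten. The forecaster pictured H6 close to O3 and the oxygen-hydrogen bond of the methanol stretched a good deal. It expected the bond from N9 to H9 to be stretched too, with H9 close to the middle between N9 and O6.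

Now the energy. Energies and geometries were produced by OrbMol v2, which is a neural network potential. The potential was trained to match ωB97M-V with def2-TZVPD. A small network trained on related steps at the potential's target DFT level corrected each electronic energy. Energies are gas-phase free energy (1 atm, 298 K, low modes after Grimme), counted from the two partners' complex. For this step the climb comes out as an activation barrier of 17.0 kcal/mol. The blind guess of 19.0 kcal/mol for the barrier lies 2.0 kcal/mol over the calculated value. The barrier counts from a single conformer and arrangement of the partners, and a lower one may exist.

The geometry comes next, beginning with the two new bonds to hydrogen. In the product the calculation places O3-H6 at 1.00 Å at the path's product end and H9-O6 at 0.98 Å at the product end. H9-O6 in the transition state, 1.10 Å, is shorter than O3-H6, 1.30 Å. Bond orders are of Wiberg's kind, taken from GFN2-xTB. On these two bonds the saddle point carries an O3-H6 bond order of 0.32 in the transition structure and an H9-O6 bond order of 0.60. The two bonds that break carry an N9-H9 bond order of 0.25 and an H6-O6 bond order of 0.51. Around C4 the computed structure shows an N9-C4 bond order of 1.36 and a C4-O3 bond order of 1.35.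

The lengths of the bonds that break remain. At the ring nitrogen the calculation sets N9-H9 at 1.02 Å at the reactant end of the path beside N9-H9 measuring 1.45 Å at the transition state. The guess of 1.27 Å for N9-H9 is 0.18 Å shorter than the calculated value. In the methanol the oxygen has an H6-O6 length of 0.97 Å at the reactant end of the path beside H6-O6 measuring 1.14 Å in the transition state. The guess of 1.30 Å for H6-O6 is 0.16 Å longer than the calculated value. The thermal terms come from the uncorrected potential.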